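`O[C:8](O)=[O:7].N[C:5](=O)[OH:9]`

Which bonds have to be made and broken among C5, C8, O7 and O9 in `O[C:8](O)=[O:7].N[C:5](=O)[OH:9]>>N[C:5](=O)[O:7][C:8](O)(O)[OH:9]`, and how high is the barrier of this step? In this step two carbon-oxygen bonds form, a carbon-oxygen bond breaks and a carbon-oxygen double bond becomes a single bond; the steps of its class, steps that start from two molecules, taken from a public data set and computed anew, all share this pattern of bonds between the same elements. Of a structure only the changing bonds, and which of them have an atom in common, decide on membership; 10 non-hydrogen atoms is the largest member's size.

The bond to be made at C8 is C8-O9, the bond to be made at C5 is O7-C5, and the bond to be broken is C5-O9; C8-O7 drops to a single bond. One molecule, `[O:7]=[C:8](O)O`, is carbonic acid: C8 carries two hydroxyl groups and the doubly bonded O7. The other, `N[C:5](=O)[OH:9]`, is carbamic acid: C5 carries an amino group, a doubly bonded oxygen and the hydroxyl oxygen O9. Both molecules are neutral as drawn, and each reacting carbon has three neighbours. At the saddle point C5, O7, C8 and O9 stand in a ring of four atoms. In the product O7 bridges C5 and C8; C8 now bears four singly bonded oxygens, three of them in hydroxyl groups, one of these being O9, and C5 bears O7 in place of O9.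

Gas phase, electronic energies, barriers from the separated molecules; the geometries come from B3LYP-D3(BJ)/def2-SVP. The barrier of this step: 51.5 kcal/mol at B3LYP-D3(BJ)/def2-SVP; 54.1 kcal/mol at ωB97M-V/def2-TZVP; the move, +2.6 kcal/mol. Of its class 102 steps are computed alike: for them that move has a median of +2.9 kcal/mol, and eight of ten lie between +1.4 kcal/mol and +4.6 kcal/mol: this step lies inside that span. Take the barrier at B3LYP-D3(BJ)/def2-SVP of a next step computed alike and add the median of its class; the barrier at ωB97M-V/def2-TZVP should lie within 1.7 kcal/mol of that: of the steps counted, eight of ten or more bear that out. If nothing is added, this step's barrier at B3LYP-D3(BJ)/def2-SVP is 2.6 kcal/mol off the one at ωB97M-V/def2-TZVP; adding the median gives 54.4 kcal/mol and leaves 0.3 kcal/mol: within the allowance. This step is one of the 102 steps counted.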